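Notes to self, for later, on this step: `FC(F)(F)[C:9]([CH:6]=[CH2:4])=[CH2:5].CO/[CH:1]=[CH:2]/C=O>>CO[C@@H:1]1[CH2:4][CH:6]=[C:9](C(F)(F)F)[CH2:5][C@H:2]1C=O`.

Start with the drawing. C9 carries the trifluoromethyl group and is bonded to C5 and C6, and C6 is bonded to C4. In the other molecule, C1 carries the methoxy group, C2 carries the formyl group, and C1 and C2 share the double bond. In the product, C4-C1 and C5-C2 are new bonds, so a six-membered ring closes. C6-C9 rises to a double bond. C4-C6 drops to a single bond, C9-C5 drops to a single bond, and C1-C2 drops to a single bond.

The step drawn here, read from left to right, is a Diels-Alder reaction.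

At the saddle point the reacting atoms form a ring of six atoms, and the shape is endo, with formyl as the reference group, and s-cis. The saddle point and the minima on both sides were optimised at B3LYP-D3(BJ)/def2-SVP in gas phase. Every other level below is a single point on those geometries.

Open questions: how high is the barrier for this step, what is the reaction energy, and how far do both numbers differ from level to level?

Unless something else is named, an energy here is an electronic energy at B3LYP-D3(BJ)/def2-SVP in the gas phase and a barrier is counted from the separated molecules. To begin, the optimised structures give a barrier of 14.1 kcal/mol at B3LYP-D3(BJ)/def2-SVP in the gas phase, in electronic energy, above the separated molecules. For the step as a whole, the calculation has a reaction energy of -39.7 kcal/mol at B3LYP-D3(BJ)/def2-SVP in the gas phase, in electronic energy, between the separate, relaxed molecules of the two sides.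

Now the single points, and what each one gives. The first comes to a barrier of 24.7 kcal/mol at B3LYP/6-31G(d)//B3LYP-D3(BJ)/def2-SVP in the gas phase, in electronic energy, above the separated molecules. Its value for the whole step is a reaction energy of -30.9 kcal/mol at B3LYP/6-31G(d)//B3LYP-D3(BJ)/def2-SVP in the gas phase, in electronic energy, between the separate, relaxed molecules of the two sides. Which way does that barrier shift against the geometry's own level? From B3LYP-D3(BJ)/def2-SVP to B3LYP/6-31G(d)//B3LYP-D3(BJ)/def2-SVP the barrier, counted from the separated molecules, rises by 10.6 kcal/mol; both barriers are in electronic energy in the gas phase.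

Two levels come next that share a functional and differ in basis set. One of them yields a barrier of 12.5 kcal/mol at PBE0-D3(BJ)/def2-SVP//B3LYP-D3(BJ)/def2-SVP in the gas phase, in electronic energy, above the separated molecules, alongside a reaction energy of -49.6 kcal/mol at PBE0-D3(BJ)/def2-SVP//B3LYP-D3(BJ)/def2-SVP in the gas phase, in electronic energy, between the separate, relaxed molecules of the two sides. From B3LYP-D3(BJ)/def2-SVP to PBE0-D3(BJ)/def2-SVP//B3LYP-D3(BJ)/def2-SVP the barrier, counted from the separated molecules, falls by 1.6 kcal/mol; both barriers are in electronic energy in the gas phase. Its partner yields a barrier of 16.7 kcal/mol at PBE0-D3(BJ)/def2-TZVP//B3LYP-D3(BJ)/def2-SVP in the gas phase, in electronic energy, above the separated molecules, alongside a reaction energy of -42.5 kcal/mol at PBE0-D3(BJ)/def2-TZVP//B3LYP-D3(BJ)/def2-SVP in the gas phase, in electronic energy, between the separate, relaxed molecules of the two sides. From B3LYP-D3(BJ)/def2-SVP to PBE0-D3(BJ)/def2-TZVP//B3LYP-D3(BJ)/def2-SVP the barrier, counted from the separated molecules, rises by 2.6 kcal/mol; both barriers are in electronic energy in the gas phase.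

The last pair also shares a functional and differs in basis set. Here the first of them yields a barrier of 18.3 kcal/mol at ωB97X-D/def2-SVP//B3LYP-D3(BJ)/def2-SVP in the gas phase, in electronic energy, above the separated molecules, alongside a reaction energy of -47.8 kcal/mol at ωB97X-D/def2-SVP//B3LYP-D3(BJ)/def2-SVP in the gas phase, in electronic energy, between the separate, relaxed molecules of the two sides. From B3LYP-D3(BJ)/def2-SVP to ωB97X-D/def2-SVP//B3LYP-D3(BJ)/def2-SVP the barrier, counted from the separated molecules, rises by 4.2 kcal/mol; both barriers are in electronic energy in the gas phase. The remaining level yields a barrier of 21.4 kcal/mol at ωB97X-D/6-311+G(d,p)//B3LYP-D3(BJ)/def2-SVP in the gas phase, in electronic energy, above the separated molecules, alongside a reaction energy of -42.3 kcal/mol at ωB97X-D/6-311+G(d,p)//B3LYP-D3(BJ)/def2-SVP in the gas phase, in electronic energy, between the separate, relaxed molecules of the two sides. From B3LYP-D3(BJ)/def2-SVP to ωB97X-D/6-311+G(d,p)//B3LYP-D3(BJ)/def2-SVP the barrier, counted from the separated molecules, rises by 7.3 kcal/mol; both barriers are in electronic energy in the gas phase.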